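What can be read off the drawing before any energy is asked for? In `C[C@:7]1(C(F)(F)F)[O:5][O:1]1` the carbon C7 carries a methyl group and a trifluoromethyl group and closes a three-membered ring with the two oxygens O5 and O1. In `C[S:9]C` the sulfur S9 bears two methyl groups. On the way to `C[S:9](C)=[O:5]` and `C[C:7](C(F)(F)F)=[O:1]`, S9-O5 forms, O5-O1 breaks and O5-C7 breaks.

What would one expect from that alone? The forecaster reasoned that the ring's oxygen-oxygen bond should be weak and easily ruptured. It reasoned that the trifluoromethyl group would pull electron density from the ring and make the oxygen still more open to attack. The forecaster thought that the sulfur, with an accessible lone pair and only methyl groups, should meet little resistance, so the climb was expected to be small. For the reaction energy the forecaster argued that two weak ring bonds would be exchanged for a strong carbonyl and a strong sulfur-oxygen bond, so a strongly negative value was expected.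

Before any number, what must be fixed is the convention: the level is ωB97M-V/def2-TZVP//B3LYP-D3(BJ)/def2-SVP in the gas phase and the energies are given in electronic energy, unless something else is named; a barrier is counted from the separated molecules. With that settled, the calculation gives a barrier of 4.5 kcal/mol in electronic energy above the separated molecules at ωB97M-V/def2-TZVP//B3LYP-D3(BJ)/def2-SVP in the gas phase. On the height: the blind forecast of 6.0 kcal/mol for the barrier in electronic energy above the separated molecules at ωB97M-V/def2-TZVP//B3LYP-D3(BJ)/def2-SVP in the gas phase came out 1.5 kcal/mol too high, which counts as a hit. For the whole step the calculation gives a reaction energy of -50.5 kcal/mol in electronic energy between the separate, relaxed molecules of the two sides at ωB97M-V/def2-TZVP//B3LYP-D3(BJ)/def2-SVP in the gas phase. On that energy: the blind forecast of -68.0 kcal/mol for the reaction energy in electronic energy between the separate, relaxed molecules of the two sides at ωB97M-V/def2-TZVP//B3LYP-D3(BJ)/def2-SVP in the gas phase came out 17.5 kcal/mol too low.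

From where else can the count start? The two partners form a complex, and from it the calculation gives a barrier of 9.6 kcal/mol in electronic energy above the complex of the two partners at ωB97M-V/def2-TZVP//B3LYP-D3(BJ)/def2-SVP in the gas phase. At the level of the geometry itself, counted from the complex of the two partners the barrier in electronic energy at B3LYP-D3(BJ)/def2-SVP in the gas phase is 8.2 kcal/mol higher than counted from the separated molecules. The depth of the complex is no sharp number here: in a double-zeta basis close partners borrow each other's basis functions, and that lowers both the complex and the transition state by a few kcal/mol against the separated molecules.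

What do other levels make of the same geometry? According to the calculation, the same saddle point gives a barrier in electronic energy above the separated molecules in the gas phase of -7.0 kcal/mol at B3LYP-D3(BJ)/def2-SVP, 4.7 kcal/mol at M06-2X/def2-SVP, 4.8 kcal/mol at ωB97X-D/def2-TZVP and 4.5 kcal/mol at ωB97M-V/def2-TZVP. Against the geometry's own level, going from B3LYP-D3(BJ)/def2-SVP to M06-2X/def2-SVP//B3LYP-D3(BJ)/def2-SVP, in electronic energy in the gas phase, raises the barrier by 11.7 kcal/mol. Likewise, going from B3LYP-D3(BJ)/def2-SVP to ωB97X-D/def2-TZVP//B3LYP-D3(BJ)/def2-SVP, in electronic energy in the gas phase, raises the barrier by 11.8 kcal/mol.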